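Question: for the fragmentation `[H]/N=[C:2](/[OH:9])[CH:4](C)/[CH:3]=[N:1]/[H]>>C/[CH:4]=[CH:3]\[NH2:1].N=[C:2]=[O:9]`, how high is the barrier at each of the levels applied to it, and how far does the number move from one level to the next?

Answer. At the saddle point the reacting atoms form a ring of six: N1, C3, C4, C2, O9 and H9. The ring can be read off the reactant `[H]/N=[C:2](/[OH:9])[CH:4](C)/[CH:3]=[N:1]/[H]`. C4 carries a methyl group and two carbon arms. One arm is C3, which is doubly bonded to N1. The other arm is C2, which holds the hydroxyl oxygen O9 with its hydrogen H9 and also an imine nitrogen that stays outside the ring. Going round the ring, six bonds change in the same step. N1-H9 forms and H9-O9 breaks, so the hydrogen passes from oxygen to nitrogen. C4-C2 breaks, and the molecule falls into two parts. C2-O9 rises to a double bond, C3-C4 rises to a double bond, and N1-C3 drops to a single bond. The products are `C/C=C\N`, which keeps the methyl group and the new amino group, and `N=C=O`.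

The saddle point and the minima on both sides of it were optimised at B3LYP-D3(BJ)/def2-SVP, and every other level is a single point on those structures. Three things are open. How high is the barrier at the level of the optimisation? What do the other levels make of it? What becomes of the reaction energy?

One convention comes before the energies: what follows is electronic energy at B3LYP-D3(BJ)/def2-SVP in the gas phase wherever nothing else is named, with each barrier counted from the minimum at the reactant end of the path. For the climb from `[H]/N=C/C(C)/C(O)=N\[H]` to the six-membered saddle point, with the saddle point and the minima on both sides kept as optimised at B3LYP-D3(BJ)/def2-SVP, the barrier in electronic energy above the minimum at the reactant end of the path in the gas phase comes to 19.8 kcal/mol at B3LYP-D3(BJ)/def2-SVP, 20.0 kcal/mol at B3LYP/def2-SVP and 24.0 kcal/mol at M06-2X/def2-TZVP.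

Next come the reaction energies, in the same order of levels. The calculation gives a reaction energy in electronic energy between the minima at the two ends of the path at B3LYP-D3(BJ)/def2-SVP in the gas phase that comes to -5.9 kcal/mol. The second value is a reaction energy in electronic energy between the minima at the two ends of the path at B3LYP/def2-SVP//B3LYP-D3(BJ)/def2-SVP in the gas phase that comes to -6.9 kcal/mol. The third is a reaction energy in electronic energy between the minima at the two ends of the path at M06-2X/def2-TZVP//B3LYP-D3(BJ)/def2-SVP in the gas phase that comes to -4.5 kcal/mol.

Now the shifts of the barrier. As for the dispersion term, at B3LYP-D3(BJ)/def2-SVP, in electronic energy, the D3(BJ) dispersion term moves the barrier, counted from the minimum at the reactant end of the path, by 0.2 kcal/mol, which counts as about the same. As for the remaining level, going from B3LYP-D3(BJ)/def2-SVP to M06-2X/def2-TZVP//B3LYP-D3(BJ)/def2-SVP, in electronic energy in the gas phase, raises the barrier, counted from the minimum at the reactant end of the path, by 4.2 kcal/mol.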